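What sits on the reacting atoms as drawn? In the nitrile oxide `C[C:3]#[N+:2][O-:6]` the carbon C3 carries a methyl group, N2 stands in the middle with a formal positive charge, and O6 is the end atom with a formal negative charge. The quinone `CC(=O)[C:9]1=[CH:8]C(=O)C=CC1=O` has two carbon-carbon double bonds in its ring. On one of them C9 carries the acetyl group and a ring carbonyl, while C8 carries a hydrogen and the other ring carbonyl. Labelled for its second double bond, the same molecule is `CC(=O)C1=CC(=O)[CH:4]=[CH:1]C1=O`, where C1 and C4 each carry a hydrogen and a ring carbonyl.

Which bonds can form? Each path is one step in which two bonds form, one from C3 and one from O6, and the reacting atoms form a ring of five atoms at the transition state. Path 1 joins C3 to C9 and O6 to C8, giving `CC(=O)[C@:9]12C(=O)C=CC(=O)[C@H:8]1[O:6][N:2]=[C:3]2C`. Path 4 joins C3 to C1 and O6 to C4, giving `CC(=O)C1=CC(=O)[C@@H:4]2[O:6][N:2]=[C:3](C)[C@@H:1]2C1=O`. Path 3 joins C3 to C4 and O6 to C1, giving `CC(=O)C1=CC(=O)[C@@H:4]2[C:3](C)=[N:2][O:6][C@@H:1]2C1=O`. Path 2 joins C3 to C8 and O6 to C9, giving `CC(=O)[C@@]12ON=C(C)[C@@H]1C(=O)C=CC2=O`.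

How would the four barriers rank from the structures alone? The forecaster reasoned that the C1-C4 double bond would give the lowest barriers, with only hydrogen on each of its carbons. The forecaster judged that C1 would be the more electrophilic carbon of the pair, and that path 3 would edge out path 4 with O6 on C1. The forecaster expected that path 2 would come next, with the small oxygen on C9 and a quaternary centre still to be made. The forecaster expected that path 1 would have the highest barrier of all, with the methyl-bearing C3 forced onto C9 next to the acetyl group.

Energies are given in electronic energy at ωB97M-V/def2-TZVP//B3LYP-D3(BJ)/def2-SVP in the gas phase, unless something else is named, and a barrier is counted from the separated molecules. The blind forecast that the barriers would rise in the order path 3, path 4, path 2 and path 1 does not hold: in rising order of the barrier in electronic energy above the separated molecules at ωB97M-V/def2-TZVP//B3LYP-D3(BJ)/def2-SVP in the gas phase: path 2, 3.3 kcal/mol; path 1, 5.6 kcal/mol; path 3, 6.7 kcal/mol; path 4, 7.8 kcal/mol.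

By bond order is meant the Wiberg bond order in the IAO basis, by charge the IAO charge, at B3LYP-D3(BJ)/def2-SVP. How far have the new bonds come at the four saddle points? The transition state is early in all four paths.

The calculation has C3-C9 at 2.21 Å and O6-C8 at 2.08 Å at the transition state of path 1. At the transition state of path 1, O6-C8 and C3-C9 are about equally far along. At the double bond between C1 and C4 the optimised structures show C3-C1 at 2.14 Å and O6-C4 at 2.23 Å at the transition state of path 4 and C3-C4 at 2.14 Å and O6-C1 at 2.23 Å at the transition state of path 3. Then comes C3-C8 at 2.08 Å and O6-C9 at 2.31 Å at the transition state of path 2. At the transition state of path 2, C3-C8 is further along than O6-C9.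

What charge does O6 carry at these saddle points? The calculation finds -0.27 e on O6 at the transition state of path 1 and -0.28 e on O6 at the transition state of path 4. Next come -0.29 e on O6 at the transition state of path 3 and -0.29 e on O6 at the transition state of path 2.

What do the four reactions come to overall? In rising order of the reaction energy in electronic energy between the separate, relaxed molecules of the two sides at ωB97M-V/def2-TZVP//B3LYP-D3(BJ)/def2-SVP in the gas phase: path 2, -45.4 kcal/mol; path 3, -42.7 kcal/mol, and path 4, -41.8 kcal/mol, about the same; path 1, -40.2 kcal/mol. Does the reaction energy go along with the barrier here? Among the four paths, in three of the five pairs that differ in both, the lower barrier in electronic energy above the separated molecules at ωB97M-V/def2-TZVP//B3LYP-D3(BJ)/def2-SVP in the gas phase goes with the lower reaction energy between the separate, relaxed molecules of the two sides, in the other two with the higher: the two do not go one way together; in one further pair the barrier differs though the reaction energy does not.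

Now the two paths at the acetyl-bearing double bond. Path 2 is favoured over path 1, of the paths computed, and the barrier in electronic energy above the separated molecules at ωB97M-V/def2-TZVP//B3LYP-D3(BJ)/def2-SVP in the gas phase of path 1 lies 2.3 kcal/mol above that of path 2.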